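`O=[CH:8][O:2][CH2:7][C:6](=[O:1])[NH2:5]`

Look at the ring of five atoms in which the bonds change at the saddle point: N5, C6, C7, O2 and C8. You start from `NC(=O)COC=O`, drawn with labels as `O=[CH:8][O:2][CH2:7][C:6](=[O:1])[NH2:5]`. Walk round it with me. The amide nitrogen N5 sits on the carbonyl carbon C6, C6 carries the methylene carbon C7, C7 is bound to the ester oxygen O2, and O2 holds the formyl carbon C8. What closes the circle? N5-C8 forms. What has to go for that? O2-C8 breaks, N5-C6 breaks and C6-C7 breaks. Three fragments leave the scene: `[C-:6]#[O+:1]` from C6 and O1, `[CH2:7]=[O:2]` from C7 and O2, and `[NH2:5][CH:8]=O`, in which N5 now sits on C8. In the drawn structures C7-O2 rises to a double bond and C6-O1 to a triple bond. The whole event is `O=[CH:8][O:2][CH2:7][C:6](=[O:1])[NH2:5]>>[O+:1]#[C-:6].[O:2]=[CH2:7].O=[CH:8][NH2:5]`.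

Now you need an energy, and an energy needs a convention. Here it is: what follows is electronic energy at B3LYP-D3(BJ)/def2-SVP in the gas phase wherever nothing else is named, with each barrier counted from the minimum at the reactant end of the path. The saddle point and the minima on both sides of it were optimised at B3LYP-D3(BJ)/def2-SVP, and each other level is a single point on those geometries.

Here are the open questions. How much does the height of this climb move when you change the level? Which way does it move?

Take the shifts in turn, starting with the nearest relative of the geometry's own level. The calculation gives that going from B3LYP-D3(BJ)/def2-SVP to B3LYP/def2-SVP//B3LYP-D3(BJ)/def2-SVP, in electronic energy in the gas phase, moves the barrier, counted from the minimum at the reactant end of the path, by 0.7 kcal/mol, which counts as about the same. Next you change both the name in front and the basis set. According to the calculation, going from B3LYP-D3(BJ)/def2-SVP to M06-2X/def2-TZVP//B3LYP-D3(BJ)/def2-SVP, in electronic energy in the gas phase, raises the barrier, counted from the minimum at the reactant end of the path, by 2.0 kcal/mol. And the third level? The calculation finds that going from B3LYP-D3(BJ)/def2-SVP to ωB97M-V/def2-TZVP//B3LYP-D3(BJ)/def2-SVP, in electronic energy in the gas phase, moves the barrier, counted from the minimum at the reactant end of the path, by 0.4 kcal/mol, which counts as about the same.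

Only now the heights themselves, in the same order of levels. As the calculation has it, with the saddle point and the minima on both sides kept as optimised at B3LYP-D3(BJ)/def2-SVP, the barrier in electronic energy above the minimum at the reactant end of the path in the gas phase comes to 70.7 kcal/mol at B3LYP-D3(BJ)/def2-SVP, 71.4 kcal/mol at B3LYP/def2-SVP, 72.8 kcal/mol at M06-2X/def2-TZVP and 71.1 kcal/mol at ωB97M-V/def2-TZVP.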